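Fluoro member: `O=[C:4]=[CH:6]F.COC(OC)[CH:7]=[O:5]>>COC(OC)[C@@H:7]1[C@@H:6](F)[C:4](=O)[O:5]1`. Chloro member: `O=[C:4]=[CH:6]Cl.COC(OC)[CH:7]=[O:5]>>COC(OC)[C@H:7]1[C@H:6](Cl)[C:4](=O)[O:5]1`. Read from left to right, both reactions drawn here are of one class: each is a [2+2] cycloaddition of a ketene with a carbonyl compound to a beta-lactone.

One thing differs between the two structures: the halogen on C6 of the ketene, fluorine in the fluoro member and chlorine in the chloro member. Each ketene is a short chain: a terminal oxygen on C4, C4 doubly bonded to C6, and C6 carrying one hydrogen and the halogen. The partner in both members is the same molecule, dimethoxyacetaldehyde. Its aldehyde carbon C7 is doubly bonded to O5 and carries one hydrogen and a dimethoxymethyl group. Two bonds form in both members: C6-C7 and C4-O5. C6-C4 drops to a single bond, and C7-O5 drops to a single bond. No atom leaves either molecule. Note for later: the halogen sits directly on a reacting atom. C6 is one end of the new C6-C7 bond. The products are four-membered rings made of C4, C6, C7 and O5. In each ring, C4 keeps its terminal oxygen as the lactone carbonyl, C6 bears the halogen and C7 bears the dimethoxymethyl group.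

All barriers here are electronic energies in the gas phase; at 1.0 kcal/mol or less a gap counts as too close to call; the geometries come from B3LYP-D3(BJ)/def2-SVP for both levels; both members' barriers are counted from the separated molecules.

At B3LYP-D3(BJ)/def2-SVP one finds a barrier of 7.2 kcal/mol for the fluoro member and of 10.0 kcal/mol for the chloro member; the fluoro member's is the lower by 2.8 kcal/mol.

The fluoro member comes to a barrier of 9.7 kcal/mol at B3LYP-D3(BJ)/def2-TZVP, the chloro member to one of 13.4 kcal/mol: the fluoro member has the lower one, by 3.7 kcal/mol.

Going from B3LYP-D3(BJ)/def2-SVP to B3LYP-D3(BJ)/def2-TZVP, the barrier of the fluoro member moves by +2.5 kcal/mol, that of the chloro member by +3.4 kcal/mol; with its sign, as the chloro member's barrier less the fluoro member's, the gap reads +2.8 kcal/mol and then +3.7 kcal/mol: a move of 0.9 kcal/mol.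

Taking the counted pairs of the class together, 461 pairs of 357 reactions, a single barrier moves by a median of 2.8 kcal/mol, the gap of a pair by a median of 0.4 kcal/mol, signs left aside; eight of ten gaps keep within 0.8 kcal/mol; counted over the 338 pairs whose gap is called at B3LYP-D3(BJ)/def2-SVP: the same order at B3LYP-D3(BJ)/def2-TZVP in 323, the other order in none, too close to call in 15; this pair is among those counted.

For a further pair of this class, the gap at B3LYP-D3(BJ)/def2-SVP carries over to B3LYP-D3(BJ)/def2-TZVP as it is, within 0.8 kcal/mol in eight cases of ten; a single barrier is another matter: its median move, 2.8 kcal/mol, is at least twice the gap's, 0.4 kcal/mol; the 0.8 kcal/mol comes from the spread of the gaps' moves and holds nothing of the error of either level.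

With 0.9 kcal/mol, the move of this pair's gap lies beyond the 0.8 kcal/mol that eight of ten keep; and the order stands: the lower barrier is the fluoro member's at B3LYP-D3(BJ)/def2-SVP and at B3LYP-D3(BJ)/def2-TZVP.

How often such an estimate holds was counted on some computed cases of the class; for further cases it may hold less often.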